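What does an isopropoxy group change when `Cc1nncnn1` meets an alkene?

Let us start with the drawing. The reaction with the group in place is `C[c:4]1[n:9][n:11][cH:7][n:1][n:2]1.CC(C)O[CH:5]=[CH2:10]>>CC(C)O[C@H:5]1[C@@:4]2(C)[N:9]=[N:11][C@H:7]([N:1]=[N:2]2)[CH2:10]1`. The ring carbon C4 bears a methyl group and the ring carbon C7 bears hydrogen. The alkene partner `CC(C)O[CH:5]=[CH2:10]` has the isopropoxy group on C5, bound through oxygen, while C10 is a methylene end. The comparison partner is `[CH2:5]=[CH2:10]`, with hydrogen on C5 in place of the group, and nothing else differs. In both members C4-C5 and C7-C10 form, so the group sits right on an atom that gains a bond, and C5 joins the ring carbon with the methyl group.

From the structures one would expect the oxygen lone pair to push electrons into the alkene. The forecaster reasoned that the ring would be short of electrons and that this push would help the addition. It reasoned that the oxygen-bearing carbon would lie at the busier end beside C4, and that this placing would trim the gain. The forecaster concluded that the isopropoxy member would have the lower barrier, and it guessed a size for that gap.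

The level is ωB97M-V/def2-TZVP//B3LYP-D3(BJ)/def2-SVP in the gas phase and the energies are given in electronic energy, unless something else is named; a barrier is counted from the separated molecules. The blind forecast that the isopropoxy member would have the lower barrier does not hold: the barrier in electronic energy above the separated molecules at ωB97M-V/def2-TZVP//B3LYP-D3(BJ)/def2-SVP in the gas phase for the isopropoxy member, 13.9 kcal/mol, is higher than that for the hydrogen member, 12.3 kcal/mol. On the size of the gap, the blind forecast of 4.0 kcal/mol for the gap by which the isopropoxy member would lie below the other, both barriers taken in electronic energy above the separated molecules at ωB97M-V/def2-TZVP//B3LYP-D3(BJ)/def2-SVP in the gas phase, came out 5.6 kcal/mol too large. In the calculation, the barrier in electronic energy above the separated molecules at ωB97M-V/def2-TZVP//B3LYP-D3(BJ)/def2-SVP in the gas phase of the isopropoxy member lies 1.6 kcal/mol above that of the hydrogen member.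

Now look at each transition state. The bond orders are of Wiberg's kind, in the IAO basis and the charges are IAO charges, at B3LYP-D3(BJ)/def2-SVP. The group stands on C5. The bonds to ask about are C4-C5, at that carbon, and C7-C10, at the other end of the alkene. C7-C10 and C4-C5 are about equally far along at the transition state of the hydrogen member. Now the group is in place: at the transition state of the isopropoxy member, C7-C10 is further along than C4-C5. How evenly do the two bonds change? The synchronicity at the transition state of the isopropoxy member, 0.66, is smaller than that at the transition state of the hydrogen member, 0.97. The two members are about the same in the mean share of their change in bond order that the two forming bonds have made and the charge on C7, all at the transition state. The transition state is early in both members.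

On where the step ends, the reaction energy in electronic energy between the separate, relaxed molecules of the two sides at ωB97M-V/def2-TZVP//B3LYP-D3(BJ)/def2-SVP in the gas phase for the isopropoxy member, -21.7 kcal/mol, is higher than that for the hydrogen member, -27.8 kcal/mol. One more pair of barriers belongs here: the barrier in electronic energy above the separated molecules at B3LYP-D3(BJ)/def2-SVP in the gas phase for the hydrogen member, 8.6 kcal/mol, is higher than that for the isopropoxy member, 7.3 kcal/mol.

The charges on the reacting carbons come next, beginning with the atom that carries the group: the charge on C5 at the transition state of the isopropoxy member, 0.11 e, is more positive than that at the transition state of the hydrogen member, -0.26 e. At the ring carbon that C5 joins, the charge on C4 at the transition state of the isopropoxy member, 0.15 e, is more negative than that at the transition state of the hydrogen member, 0.20 e. At the methylene end of the alkene, the charge on C10 at the transition state of the isopropoxy member, -0.34 e, is more negative than that at the transition state of the hydrogen member, -0.25 e.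

Does the charge on C10 at the transition state go along with the barrier here?

In this pair the lower barrier in electronic energy above the separated molecules at ωB97M-V/def2-TZVP//B3LYP-D3(BJ)/def2-SVP in the gas phase goes with the less negative charge on C10 at the transition state.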